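What can be read off the drawing alone? The reactant `N[C:9]12C[CH:2]([CH:8]=[CH:3]1)[CH2:4][CH2:5]2` is a bridged bicycle. C9 is a bridgehead that carries the amino group and has no hydrogen. C2 is the other bridgehead and carries one hydrogen. Between the bridgeheads run three bridges: a single methylene group, the alkene C3-C8, and the saturated pair of methylene carbons C4 and C5. The products are `N[C:9]1=[CH:3][CH:8]=[CH:2]C1` and `[CH2:4]=[CH2:5]`.

Which bonds have to change to get there? C9-C5 breaks and C2-C4 breaks, and this releases the two-carbon bridge. C5-C4 rises to a double bond in the fragment that leaves. In the ring that stays, C9-C3 rises to a double bond, C2-C8 rises to a double bond, and C3-C8 drops to a single bond. The amino group ends up on one terminus of the new diene.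

What would one expect without any number? The forecaster reasoned that the two scissions and the shift of the double bond would go through a single transition state with no intermediate. It reasoned that the nitrogen lone pair could support the character building at C9 as its bond to C5 stretches, while C2 should get no such help. C9-C5 was therefore expected to lengthen ahead of C2-C4. The forecaster argued that breaking two carbon-carbon single bonds with only partial return from the new double bonds should cost much energy, and that the amino group would trim this cost. The forecaster judged the step to be energy-demanding overall, so the transition state should lie toward the fragments.

Before any value is taken in, two conventions have to be known. On energies: unless something else is named, an energy here is an electronic energy at B3LYP-D3(BJ)/def2-SVP in the gas phase, and a barrier is counted from the minimum at the reactant end of the path. On the bonds: bond orders are Wiberg bond orders in the IAO basis and charges are IAO charges.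

Where do the two bridge bonds stand at the start of the stretch? The calculation gives that at 1% of the stretch of the path in which the bonds change the electronic energy at B3LYP-D3(BJ)/def2-SVP in the gas phase is 6.0 kcal/mol above the minimum at the reactant end of the path, with C9-C5 at 1.76 Å (bond order 0.86), C2-C4 at 1.62 Å (0.94).

The next thing to look at is the top of the profile, with the same two bonds in view. There at 49% of that stretch the energy is 36.9 kcal/mol, with C9-C5 at 2.29 Å (bond order 0.32), C2-C4 at 2.14 Å (0.42).

How high is the top, then? The calculation gives a 36.9 kcal/mol barrier in electronic energy above the minimum at the reactant end of the path at B3LYP-D3(BJ)/def2-SVP in the gas phase. On the same geometries the second method gives a 45.5 kcal/mol barrier in electronic energy above the minimum at the reactant end of the path at ωB97M-V/def2-TZVP//B3LYP-D3(BJ)/def2-SVP in the gas phase. On the height: the blind forecast of 42.0 kcal/mol for the barrier in electronic energy above the minimum at the reactant end of the path at B3LYP-D3(BJ)/def2-SVP in the gas phase came out 5.1 kcal/mol too high.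

Is there any stop on the way between reactant and fragments? On the shape of the path: the blind forecast that the path would run in one stage holds: the path runs in one stage.

Where does the top sit relative to the bond changes? On the position: the forecast that the transition state would be late holds: judged by how far the bond changes have come, the transition state is late.

That leaves the two scissions themselves. On the sequence: the forecast that C9-C5 would change before C2-C4 along the path has the numbers leaning its way: they put C9-C5 ahead, though not by enough on every measure for a firm call.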